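Look at `C[C:3]1(C)[C:1](=O)[O:2][C@H:6]1c1ccc(Br)cc1>>C[C:3](C)=[CH:6]c1ccc(Br)cc1.O=[C:1]=[O:2]` and read off what sits on the reacting atoms: C3 carries two methyl groups, C6 carries one hydrogen and a para-bromophenyl group, and C1 carries a carbonyl oxygen. The step drawn here, read from left to right, is a loss of carbon dioxide from a beta-lactone ([2+2] cycloreversion to an alkene). What does the reactant `C[C:3]1(C)[C:1](=O)[O:2][C@H:6]1c1ccc(Br)cc1` look like, then? Its ring has four members. You can walk it from C1 to O2, on to C6, on to C3 and back to C1. C6 is a stereocentre as drawn. And what do you find on the product side? You find two separate molecules: the alkene `C[C:3](C)=[CH:6]c1ccc(Br)cc1`, which holds C3 and C6 with their groups, and carbon dioxide `O=[C:1]=[O:2]`, which holds C1, O2 and the carbonyl oxygen. Which bonds are gone? C3-C1 breaks, and C6-O2 breaks. Which bonds change their order in the drawing? C3-C6 rises to a double bond, and O2-C1 rises to a double bond. What becomes of the stereocentre at C6? As an alkene carbon in the drawn product, C6 is a stereocentre no longer.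

The two levels differ in how the energy is computed, not in the structures: the geometries are those of B3LYP-D3(BJ)/def2-SVP; a reaction energy is the difference between the separate, relaxed molecules of the two sides; the comparison is of electronic energies in the gas phase. From M06-2X/def2-TZVP to ωB97M-V/def2-TZVP this step's reaction energy goes from -11.3 kcal/mol to -8.9 kcal/mol, a shift of +2.4 kcal/mol. Over 172 counted steps of this class, the shift has a median of +1.9 kcal/mol, eight of ten from +1.2 kcal/mol to +2.3 kcal/mol; among those counted, this step lies over that span. On a further step of the class, add 1.9 kcal/mol to the value at M06-2X/def2-TZVP, and the result estimates that step's reaction energy at ωB97M-V/def2-TZVP; 0.7 kcal/mol is the margin, as far as that span reaches from the median; such a margin covers the move from one level to the other and says nothing of the error left at the second. Worked on this step, -11.3 kcal/mol plus 1.9 kcal/mol makes -9.4 kcal/mol, where ωB97M-V/def2-TZVP gives -8.9 kcal/mol, a gap of 0.5 kcal/mol, inside the margin; if the 1.9 kcal/mol is left out, the gap comes to 2.4 kcal/mol; since the margin is the span's longer side, a step beyond the end nearer the median can still lie inside it.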